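Fluoro member: `C[C:4]1=[C:3](F)[CH2:6][N:2]=[N:8][CH2:7]1>>C[C:4]([C:3](F)=[CH2:6])=[CH2:7].[N:2]#[N:8]`. Chloro member: `C[C:4]1=[C:3](Cl)[CH2:6][N:2]=[N:8][CH2:7]1>>C[C:4]([C:3](Cl)=[CH2:6])=[CH2:7].[N:2]#[N:8]`.

One class holds both reactions shown: taken from left to right as drawn, either one is a retro-Diels-Alder loss of dinitrogen from a 3,6-dihydropyridazine to a diene.

Same in both: the left-hand side is a single six-membered ring with two adjacent ring nitrogens, and the right-hand side is two separate molecules, a diene and dinitrogen. The ring nitrogens are N2 and N8, and in both members C6-N2 breaks and C7-N8 breaks, so no ring remains on the right. N8-N2 rises to a triple bond. C6-C3 rises to a double bond. C4-C7 rises to a double bond. C3-C4 drops to a single bond. The one group changed is the halogen: the fluoro member has fluorine there, the chloro member chlorine. On each side that halogen sits on C3, itself an atom whose bonds change. C3 is also bonded to C6 on each side, and C6 is the carbon that has the broken bond to N2.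

Either member's reaction energy is a difference between the separate, relaxed molecules of the two sides: right-hand side less left-hand side; a difference of 1.0 kcal/mol or less is too close to call; above that, the lower reaction energy is the more negative or less positive one; the four numbers rest on the structures optimised at B3LYP-D3(BJ)/def2-SVP; neither the kind of energy nor the medium changes: each number is an electronic reaction energy in the gas phase.

At M06-2X/def2-TZVP the fluoro member shows a reaction energy of -39.9 kcal/mol, the chloro member one of -36.7 kcal/mol, so that the fluoro member lies 3.2 kcal/mol lower.

At ωB97M-V/def2-TZVP the reaction energy of the fluoro member is -38.9 kcal/mol and that of the chloro member -35.7 kcal/mol: the fluoro member is lower in reaction energy by 3.2 kcal/mol.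

The difference, the chloro member's reaction energy less the fluoro member's, is what a formal exchange would cost or give: the chloro member's reaction forwards together with the fluoro member's backwards.

On going from M06-2X/def2-TZVP to ωB97M-V/def2-TZVP the reaction energy of the fluoro member shifts by +1.0 kcal/mol, the one of the chloro member by +1.0 kcal/mol; the difference is +3.2 kcal/mol both times: unchanged to the tenth.

Within the class (315 counted pairs from 253 reactions), the median sizes are 1.2 kcal/mol for the shift of a reaction energy and 0.3 kcal/mol for the change of a difference; in eight pairs out of ten the change stays at 0.6 kcal/mol or less; 227 pairs can be ranked at M06-2X/def2-TZVP, and at ωB97M-V/def2-TZVP the ranking is unchanged in 211, reversed in none and lost, as too close, in 16; this pair was itself counted for the class.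

For one more pair from the class, the difference at M06-2X/def2-TZVP is kept as the estimate at ωB97M-V/def2-TZVP, with 0.6 kcal/mol either way covering eight cases out of ten; in 211 of the 227 ranked pairs the lower member stays the same; a difference changes by 0.3 kcal/mol in the median, a reaction energy on its own shifts by 1.2 kcal/mol: at least twice as much; the counts compare one setting with the other and give no verdict on either level.

In this pair the difference is the same to the tenth at both settings, within the rule's 0.6 kcal/mol; at M06-2X/def2-TZVP as at ωB97M-V/def2-TZVP, the lower reaction energy belongs to the fluoro member.

How often such an estimate holds was counted on some computed cases of the class; for further cases it may hold less often.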